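How do I read this sulfilimine step from its structures, and what barrier belongs to it?

Let us start with the groups drawn around the reacting atoms, and here is the whole reaction: `O=C(C(F)F)[N:7]=[S@@:6](c1ccccc1)[CH2:2][CH3:9]>>[CH2:9]=[CH2:2].O=C(C(F)F)[NH:7][S:6]c1ccccc1`.

As drawn, from left to right, this step is a syn elimination of a sulfilimine over five centres, the nitrogen taking the beta hydrogen, giving an alkene and a sulfenamide.

Take the reactant, `[CH3:9][CH2:2][S@@:6](=[N:7]C(=O)C(F)F)c1ccccc1`, and begin at its sulfur. S6 carries three groups: a phenyl ring, an ethyl group attached through C2, and N7, which is drawn with a double bond to S6. The drawing also gives S6 a defined configuration. N7 bears an acyl group, a carbonyl carbon that carries a difluoromethyl group. Now walk along the ethyl group. C2 is the methylene carbon on sulfur, and it is joined to C9, the methyl end. C9 carries three hydrogens, and one of them, which we call H9, is the one that moves. Its new partner, N7, stands on the other side of S6, so the reacting atoms are H9, C9, C2, S6 and N7.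

Now the changes, one by one. The H9-C9 bond breaks. The C2-S6 bond breaks as well, which detaches the two-carbon unit from sulfur. The H9-N7 bond forms. C9-C2 rises to a double bond, and S6-N7 drops to a single bond. One molecule becomes two: the alkene `[CH2:9]=[CH2:2]`, and the sulfenamide `O=C([NH:7][S:6]c1ccccc1)C(F)F`, in which N7 now bears the former H9 and S6 bears the phenyl ring and N7.

In the steps of this class one molecule passes through the saddle point; either barrier is a height above the reactant at its lowest located minimum; energies, harmonic frequencies and geometries are from B3LYP-D3(BJ)/def2-SVP, gas phase.

At absolute zero the vibrations still hold energy, the zero-point energy; its change up to the saddle point corrects the electronic barrier.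

For this step the calculation gives 23.0 kcal/mol in electronic energy and 19.4 kcal/mol with zero-point energy: its correction is -3.6 kcal/mol.

Over 95 counted steps of the class: a median correction of -3.7 kcal/mol, -3.9 kcal/mol to -3.5 kcal/mol for four in five; this step's correction lies inside that range.

Take 3.7 kcal/mol off a further step's electronic barrier to estimate its barrier with zero-point energy; of the class's counted steps at least four in five lay within the margin, 0.2 kcal/mol.

The rule's answer for this step is 19.3 kcal/mol, the calculated barrier 19.4 kcal/mol; they part by 0.1 kcal/mol: inside the margin. B3LYP-D3(BJ)/def2-SVP puts this step's electronic barrier too low: on the same geometries ωB97M-V/def2-TZVP gives 34.0 kcal/mol.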